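Look at `C[C:1](=[O:5])[O:2][CH2:8][CH2:3]C(F)(F)F` as it is drawn. C1 is the carbonyl carbon of an acetate group: it carries a methyl group, the doubly bonded O5 and the singly bonded O2. O2 is tied to the methylene carbon C8, and C8 to C3. C3 bears a trifluoromethyl group and the hydrogen H3.

What has to happen to reach `CC(=O)O` and `C=CC(F)(F)F`? Read the whole change from `C[C:1](=[O:5])[O:2][CH2:8][CH2:3]C(F)(F)F>>C[C:1]([OH:5])=[O:2].FC(F)(F)[CH:3]=[CH2:8]`. H3-C3 breaks and H3-O5 forms, so the hydrogen passes from carbon to the carbonyl oxygen. C8-O2 breaks, which sets the acid free. C3-C8 rises to a double bond, O2-C1 rises to a double bond, and C1-O5 drops to a single bond. Which atoms take part? C1, O5, H3, C3, C8 and O2, and at the saddle point these reacting atoms form a ring of six atoms.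

The saddle point and the minima on both sides were optimised at B3LYP-D3(BJ)/def2-SVP; every other level named below is a single point on those structures. Before any energy you need the convention: energies are given in electronic energy at B3LYP-D3(BJ)/def2-SVP in the gas phase, unless something else is named, and a barrier is counted from the reactant at its lowest located minimum.

Now the questions. How high is the barrier of this step, and how does the number differ when you read it at each of the other levels?

Take the shifts one level at a time. You begin with the same functional and the other small basis set: in electronic energy in the gas phase, the change from B3LYP-D3(BJ)/def2-SVP to B3LYP-D3(BJ)/6-31G(d)//B3LYP-D3(BJ)/def2-SVP raises the barrier, counted from the reactant at its lowest located minimum, by 2.9 kcal/mol. Next you keep the basis set and exchange the functional: in electronic energy in the gas phase, the change from B3LYP-D3(BJ)/def2-SVP to PBE0-D3(BJ)/def2-SVP//B3LYP-D3(BJ)/def2-SVP moves the barrier, counted from the reactant at its lowest located minimum, by 1.0 kcal/mol, which counts as about the same. Then come the two levels with the triple-zeta basis set. For one of them, in electronic energy in the gas phase, the change from B3LYP-D3(BJ)/def2-SVP to ωB97M-V/def2-TZVP//B3LYP-D3(BJ)/def2-SVP raises the barrier, counted from the reactant at its lowest located minimum, by 2.7 kcal/mol. For the other, in electronic energy in the gas phase, the change from B3LYP-D3(BJ)/def2-SVP to ωB97X-D/def2-TZVP//B3LYP-D3(BJ)/def2-SVP raises the barrier, counted from the reactant at its lowest located minimum, by 3.0 kcal/mol.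

And the barriers themselves, in the same order of levels? For this saddle point, keeping the structures of the saddle point and of the minima on both sides as B3LYP-D3(BJ)/def2-SVP gave them, the barrier in electronic energy above the reactant at its lowest located minimum in the gas phase is 46.7 kcal/mol at B3LYP-D3(BJ)/def2-SVP, 49.6 kcal/mol at B3LYP-D3(BJ)/6-31G(d), 47.7 kcal/mol at PBE0-D3(BJ)/def2-SVP, 49.4 kcal/mol at ωB97M-V/def2-TZVP and 49.7 kcal/mol at ωB97X-D/def2-TZVP.

What does the step cost between its two sides? At the geometry's own level the computed result is a reaction energy of 23.6 kcal/mol in electronic energy between the separate, relaxed molecules of the two sides at B3LYP-D3(BJ)/def2-SVP in the gas phase. With the other small basis set you find a reaction energy of 26.5 kcal/mol in electronic energy between the separate, relaxed molecules of the two sides at B3LYP-D3(BJ)/6-31G(d)//B3LYP-D3(BJ)/def2-SVP in the gas phase. The third level has a reaction energy of 26.7 kcal/mol in electronic energy between the separate, relaxed molecules of the two sides at PBE0-D3(BJ)/def2-SVP//B3LYP-D3(BJ)/def2-SVP in the gas phase. The fourth yields a reaction energy of 20.1 kcal/mol in electronic energy between the separate, relaxed molecules of the two sides at ωB97M-V/def2-TZVP//B3LYP-D3(BJ)/def2-SVP in the gas phase. The list closes with a reaction energy of 19.9 kcal/mol in electronic energy between the separate, relaxed molecules of the two sides at ωB97X-D/def2-TZVP//B3LYP-D3(BJ)/def2-SVP in the gas phase.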